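`C=[C-:2]/[N+:7]([C:3](=C)O)=[CH:5]\C`

Two bonds carry this step: C3-C2 forms and C3-N7 breaks. In the starting material `C=[C-:2]/[N+:7]([C:3](=C)O)=[CH:5]\C`, N7 bears the formal positive charge and holds three carbon partners: the vinyl carbon C2 with its formal negative charge, the carbon C3 of the hydroxy-substituted vinyl group, and the carbon C5 of the ethylidene unit, drawn with a double bond to nitrogen. C2 and C3 are both attached to N7, so the group on C3 only has to pass from the nitrogen to the carbon next door. In the product `C=[C:2]([C:3](=C)O)/[N:7]=[CH:5]\C` both formal charges are gone. C2 now carries the hydroxyvinyl group through C3, and N7 is left with C2 on one side and the double bond to C5 on the other. The whole change reads `C=[C-:2]/[N+:7]([C:3](=C)O)=[CH:5]\C>>C=[C:2]([C:3](=C)O)/[N:7]=[CH:5]\C`.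

Read as a drawing, this is a shift of a carbon group between neighbouring atoms, with a charge-separated species on one side and one without formal charges on the other. The drawing gives no energies. How high is the barrier for moving C3 across? What is the energy difference between the two ends? And how does the answer depend on the level at which the energy is taken?

A word on how the energies are counted comes next: what follows is electronic energy at B3LYP-D3(BJ)/def2-SVP in the gas phase wherever nothing else is named, with each barrier counted from the minimum at the reactant end of the path. The saddle point and the minima on either side of it were optimised at that level, and the other levels are single points on those structures.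

For the climb to the saddle point, the calculation finds a barrier of 29.8 kcal/mol in electronic energy above the minimum at the reactant end of the path at B3LYP-D3(BJ)/def2-SVP in the gas phase. The product side comes with a reaction energy in electronic energy between the minima at the two ends of the path at B3LYP-D3(BJ)/def2-SVP in the gas phase that comes to -51.7 kcal/mol.

Now the other levels, starting with the one closest in name. It yields a barrier of 28.6 kcal/mol in electronic energy above the minimum at the reactant end of the path at B3LYP/def2-SVP//B3LYP-D3(BJ)/def2-SVP in the gas phase. As for the shift, set against B3LYP-D3(BJ)/def2-SVP, B3LYP/def2-SVP//B3LYP-D3(BJ)/def2-SVP lowers the barrier, counted from the minimum at the reactant end of the path, by 1.3 kcal/mol, both in electronic energy in the gas phase. Across the step, this level has a reaction energy in electronic energy between the minima at the two ends of the path at B3LYP/def2-SVP//B3LYP-D3(BJ)/def2-SVP in the gas phase that comes to -51.7 kcal/mol.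

Next in line is a level with a different name in both parts. Here the computed result is a barrier of 31.2 kcal/mol in electronic energy above the minimum at the reactant end of the path at M06-2X/def2-TZVP//B3LYP-D3(BJ)/def2-SVP in the gas phase. Set against B3LYP-D3(BJ)/def2-SVP, M06-2X/def2-TZVP//B3LYP-D3(BJ)/def2-SVP raises the barrier, counted from the minimum at the reactant end of the path, by 1.4 kcal/mol, both in electronic energy in the gas phase. For the two ends, the same single points give a reaction energy in electronic energy between the minima at the two ends of the path at M06-2X/def2-TZVP//B3LYP-D3(BJ)/def2-SVP in the gas phase that comes to -53.6 kcal/mol.

The remaining level is taken the same way. From end to end it has a reaction energy in electronic energy between the minima at the two ends of the path at ωB97M-V/def2-TZVP//B3LYP-D3(BJ)/def2-SVP in the gas phase that comes to -55.5 kcal/mol. For the transfer of C3 it returns a barrier of 33.0 kcal/mol in electronic energy above the minimum at the reactant end of the path at ωB97M-V/def2-TZVP//B3LYP-D3(BJ)/def2-SVP in the gas phase. Set against B3LYP-D3(BJ)/def2-SVP, ωB97M-V/def2-TZVP//B3LYP-D3(BJ)/def2-SVP raises the barrier, counted from the minimum at the reactant end of the path, by 3.2 kcal/mol, both in electronic energy in the gas phase.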